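`CC(=O)OC[CH:9](COC(C)=O)[S:4][S@@:8](C)=[O:3]`

The question: what does the group on C9 do to the barrier of this elimination, and what does the transition state look like in each member?

In the acetoxymethyl member, `CC(=O)OC[CH:9](COC(C)=O)[S:4][S@@:8](C)=[O:3]`, C9 carries H9, S4 and two acetoxymethyl groups, and S4 is joined to S8, which bears a methyl group and O3. The 2-furyl member, `C[S@:8](=[O:3])[S:4][CH:9](c1ccco1)c1ccco1`, has the same reacting atoms in the same roles, with two 2-furyl groups on C9 in place of the acetoxymethyl groups. The varied groups stand directly on C9, a reacting atom.

The reaction as drawn for the acetoxymethyl member is `CC(=O)OC[CH:9](COC(C)=O)[S:4][S@@:8](C)=[O:3]>>CC(=O)OC[C:9](COC(C)=O)=[S:4].C[S:8][OH:3]`. H9-O3 forms while H9-C9 and S4-S8 break. C9-S4 rises to a double bond and S8-O3 drops to a single bond. At the transition state the reacting atoms form a ring of five atoms.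

The forecaster expected the emerging thiocarbonyl to conjugate with both furan rings as H9 departs. The forecaster expected the product to benefit from the same conjugation. The acetoxymethyl groups were expected to offer no such conjugative help. The forecaster concluded that the 2-furyl member should have the lower barrier by a clear gap.

For the energies, the level is ωB97M-V/def2-TZVP//B3LYP-D3(BJ)/def2-SVP in the gas phase and the energies are given in electronic energy, unless something else is named; a barrier is counted from the reactant at its lowest located minimum. Concerning the direction of the effect, the blind forecast that the 2-furyl member would have the lower barrier holds: the barrier in electronic energy above the reactant at its lowest located minimum at ωB97M-V/def2-TZVP//B3LYP-D3(BJ)/def2-SVP in the gas phase for the 2-furyl member, 23.4 kcal/mol, is lower than that for the acetoxymethyl member, 25.0 kcal/mol. The blind forecast of 5.0 kcal/mol for the gap by which the 2-furyl member would lie below the other, both barriers taken in electronic energy above the reactant at its lowest located minimum at ωB97M-V/def2-TZVP//B3LYP-D3(BJ)/def2-SVP in the gas phase, came out 3.4 kcal/mol too large. In the calculation, the barrier in electronic energy above the reactant at its lowest located minimum at ωB97M-V/def2-TZVP//B3LYP-D3(BJ)/def2-SVP in the gas phase of the 2-furyl member lies 1.6 kcal/mol below that of the acetoxymethyl member.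

The group that was changed stands on C9. The bond to ask about next is H9-C9. Here, H9-C9 at the transition state of the acetoxymethyl member, 1.39 Å, is longer than that bond at the transition state of the 2-furyl member, 1.32 Å. O3 is the atom that receives H9, and the bond it forms is H9-O3. Computed side by side, H9-O3 at the transition state of the 2-furyl member, 1.28 Å, is longer than that bond at the transition state of the acetoxymethyl member, 1.21 Å. For how far each bond has come, by bond order is meant the Wiberg bond order in the IAO basis, at B3LYP-D3(BJ)/def2-SVP. Within the one member, H9-O3 and H9-C9 are about equally far along at the transition state of the acetoxymethyl member. Within the other, H9-C9 and H9-O3 are about equally far along at the transition state of the 2-furyl member.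

The breaking sulfur-sulfur bond comes next, with S4-S8 at 2.55 Å at the transition state of the acetoxymethyl member beside S4-S8 at 2.52 Å at the transition state of the 2-furyl member. For the three bonds as a group, the mean share of their change in bond order that the three forming and breaking bonds have made at the transition state of the acetoxymethyl member, 52%, is larger than that at the transition state of the 2-furyl member, 43%. As for how evenly they change, the synchronicity at the transition state of the acetoxymethyl member, 0.93, and that at the transition state of the 2-furyl member, 0.94, are about the same. On the position along the path, the transition state is central in both members. At the end of the step, the reaction energy in electronic energy between the separate, relaxed molecules of the two sides at ωB97M-V/def2-TZVP//B3LYP-D3(BJ)/def2-SVP in the gas phase for the 2-furyl member, 13.3 kcal/mol, is lower than that for the acetoxymethyl member, 19.6 kcal/mol.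

Does the H9-O3 distance at the transition state go along with the barrier in this pair?

In this pair the lower barrier in electronic energy above the reactant at its lowest located minimum at ωB97M-V/def2-TZVP//B3LYP-D3(BJ)/def2-SVP in the gas phase goes with the longer H9-O3 distance at the transition state.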